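`C/[N:4]=[N+:3](\C)[N-:5]C(=O)C(F)(F)F.COC[C:7]#[CH:8]>>COC[C:7]1=[CH:8][N:5](C(=O)C(F)(F)F)[N:3](C)[N:4]1C`

`C/[N:4]=[N+:3](\C)[N-:5]C(=O)C(F)(F)F.CC(C)[C:7]#[CH:8]>>CC(C)[C:7]1=[CH:8][N:5](C(=O)C(F)(F)F)[N:3](C)[N:4]1C`

The two reactions shown share their class: either one, taken from left to right as drawn, is a 1,3-dipolar cycloaddition of an azimine to an alkyne.

One group separates these two reactions: the methoxymethyl member carries a methoxymethyl group on C7, and the isopropyl member carries an isopropyl group there. The left-hand side of each reaction holds two molecules. One is the azimine, identical in both members: a chain of three nitrogens in which N4 is drawn double-bonded to N3, N3 bears the positive formal charge, and N5 bears the negative one. N4 and N3 each have a methyl group, and N5 has a trifluoroacetyl group. The other molecule is a terminal alkyne, with C7 triple-bonded to C8 and a hydrogen on C8. The right-hand side of each reaction holds one neutral molecule built around a ring of five atoms: N3, N4, C7, C8 and N5. The new bonds, the same in both members, are N4-C7 and N5-C8. N4-N3 drops to a single bond, and C7-C8 drops to a double bond. No pair of atoms bonded on the left-hand side comes apart, and the two formal charges are gone on the right-hand side. The changed group sits directly on C7, an atom whose bonds change, on each side: on the alkyne carbon on the left-hand side, and on the ring carbon bonded to N4 on the right-hand side.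

The reaction energies compared are electronic ones, for the gas phase; the four numbers rest on the structures optimised at B3LYP-D3(BJ)/def2-SVP; a difference of 1.0 kcal/mol or less is too close to call; above that, the lower reaction energy is the more negative or less positive one; either member's reaction energy is a difference between the separate, relaxed molecules of the two sides: right-hand side less left-hand side.

At M06-2X/def2-TZVP, -61.4 kcal/mol is computed as the reaction energy of the methoxymethyl member, -59.3 kcal/mol as that of the isopropyl member; the difference comes to 2.1 kcal/mol, and the lower value belongs to the methoxymethyl member.

The methoxymethyl member's reaction energy at ωB97M-V/def2-TZVP amounts to -64.2 kcal/mol, the isopropyl member's to -61.8 kcal/mol; the methoxymethyl member's reaction energy is the lower of the two, by 2.4 kcal/mol.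

The difference, the isopropyl member's reaction energy less the methoxymethyl member's, is itself a reaction energy: that of a formal exchange, the isopropyl member's reaction run forwards and the methoxymethyl member's run backwards.

The methoxymethyl member's reaction energy shifts by -2.8 kcal/mol between M06-2X/def2-TZVP and ωB97M-V/def2-TZVP; the isopropyl member's shifts by -2.5 kcal/mol; the difference between the two changes by 0.3 kcal/mol, from +2.1 kcal/mol to +2.4 kcal/mol.

In this class, where 570 pairs of 377 reactions are counted, 0.3 kcal/mol is the median size of a difference's change, 2.8 kcal/mol that of a reaction energy's shift; in eight pairs out of ten the change is 0.7 kcal/mol or less; of 473 pairs with a lower member at M06-2X/def2-TZVP, that member is still the lower at ωB97M-V/def2-TZVP in 444, the other one in none, and the call is too close in 29; that count includes this pair.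

On a further pair from this class, carry the difference at M06-2X/def2-TZVP over unchanged; eight times out of ten the difference at ωB97M-V/def2-TZVP lies within 0.7 kcal/mol of that; of the 473 ranked pairs the ranking survives in 444; the 0.3 kcal/mol of a difference compares with 2.8 kcal/mol for a reaction energy on its own: at least double; the 0.7 kcal/mol reflects how the differences scatter, not how accurate either level is.

Carried over unchanged, this pair's difference would be off by 0.3 kcal/mol, within the 0.7 kcal/mol allowed; at M06-2X/def2-TZVP as at ωB97M-V/def2-TZVP, the lower reaction energy belongs to the methoxymethyl member.

How often such an estimate holds was counted on some computed cases of the class; for further cases it may hold less often.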